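What has to happen at the named atoms in this reaction, `CC(C)(C)[S@@H+:3][Si-:9](C)C>>CC(C)(C)[S:3][SiH:9](C)C`?

The bond to be made is Si9-H3, and the bond to be broken is S3-H3. As drawn, from left to right, this step is a shift of a hydrogen from sulfur to silicon in the Lewis adduct of a silylene with a single thiol molecule, the second half of the insertion into the S-H bond, computed in the gas phase.

Start with the reactant, `C[Si-:9](C)[SH+:3]C(C)(C)C`, atom by atom. S3 has three bonds, to a tert-butyl group, to H3 and to Si9, and it carries a formal positive charge. Si9 also has three bonds, to two methyl groups and to S3, and it carries a formal negative charge. Now turn to the product, `C[SiH:9](C)[S:3]C(C)(C)C`, which is drawn as a neutral molecule with no formal charge on any atom. In it, S3 has two bonds, to the tert-butyl group and to Si9. Si9 has four bonds, to its two methyl groups, to S3 and to the former H3.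

No structure was relaxed in a solvent model: each such model acts on the gas-phase geometries as they are; barriers are told in electronic energy, at B3LYP-D3(BJ)/def2-SVP; as its zero a barrier has the reactant at its lowest located minimum. This step's barrier is 13.1 kcal/mol in the gas phase and 14.6 kcal/mol in a conductor-like polarizable continuum model of toluene; that makes a shift of +1.5 kcal/mol. With 141 steps of this class counted, the median of the shifts is +2.0 kcal/mol, and +1.5 kcal/mol to +2.4 kcal/mol is the span of eight in ten; this step belongs to those counted and lies at the lower edge of that span. Where a further step of this class comes in, add 2.0 kcal/mol to its barrier in the gas phase to estimate the one in the conductor-like model of toluene, in most cases within 0.5 kcal/mol (so far does the span reach from its median); no error of a continuum model is in that margin, only the spread of the shift. With this step's own numbers the rule reads 13.1 kcal/mol plus 2.0 kcal/mol, or 15.1 kcal/mol; the calculation in the conductor-like model of toluene gives 14.6 kcal/mol, and that leaves 0.5 kcal/mol, inside the margin; with nothing added the gap would be 1.5 kcal/mol.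

How often such an estimate holds was counted on some computed cases of the class; for further cases it may hold less often.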